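`C[C:9](=[O:5])[O:8][CH2:6][CH2:1]c1ncco1>>C[C:9]([OH:5])=[O:8].c1coc([CH:1]=[CH2:6])n1`

`CC(C)O[CH2:1][CH2:6][O:8][C:9](C)=[O:5]>>C[C:9]([OH:5])=[O:8].CC(C)O[CH:1]=[CH2:6]`

Taken from left to right as drawn, each of the two reactions is an ester pyrolysis (syn elimination of an acid from a carboxylic or carbonic ester).

The single change between the two reactions is the group on C1: the oxazol-2-yl member carries an oxazol-2-yl ring there, bound through the ring carbon between nitrogen and oxygen, and the isopropoxy member carries an isopropoxy group, bound through its oxygen. On the left-hand side of each reaction stands one molecule, an acetate ester in which C9 bears the carbonyl oxygen O5 and the ester oxygen O8, O8 is joined to the methylene carbon C6, and C6 is joined to C1, which holds H1 and the varied group. On the right-hand side stand two molecules: acetic acid, with C9, O5, O8 and H1, and an alkene built on C1 and C6. In both members H1-O5 is the new bond, and H1-C1 and C6-O8 are lost. C1-C6 rises to a double bond, O8-C9 rises to a double bond, and C9-O5 drops to a single bond. On the left-hand side the varied group sits directly on C1, an atom whose bonds change, next to C6; on the right-hand side it sits on C1 at one end of the alkene double bond.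

Either member's reaction energy is a difference between the separate, relaxed molecules of the two sides: right-hand side less left-hand side; gas phase and electronic energy are common to the four reaction energies; reactants and products keep the structures optimised at B3LYP-D3(BJ)/def2-SVP, at whichever level their energy is computed; lower means further towards the negative; at 1.0 kcal/mol or less apart, two reaction energies are too close to call.

At M06-2X/def2-TZVP the oxazol-2-yl member shows a reaction energy of 15.9 kcal/mol, the isopropoxy member one of 12.9 kcal/mol; the two differ by 3.0 kcal/mol, with the isopropoxy member the lower.

At ωB97M-V/def2-TZVP, 16.1 kcal/mol is computed as the reaction energy of the oxazol-2-yl member, 12.6 kcal/mol as that of the isopropoxy member, so that the isopropoxy member lies 3.5 kcal/mol lower.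

Subtracting the oxazol-2-yl member's reaction energy from the isopropoxy member's gives the energy of a formal exchange: the isopropoxy member's reaction forwards, the oxazol-2-yl member's backwards.

The oxazol-2-yl member's reaction energy shifts by +0.2 kcal/mol between M06-2X/def2-TZVP and ωB97M-V/def2-TZVP; the isopropoxy member's shifts by -0.3 kcal/mol; that takes the difference from -3.0 kcal/mol to -3.5 kcal/mol: a change of 0.5 kcal/mol.

The count for this class covers 202 pairs built from 216 reactions: by size, reaction energies shift by 0.3 kcal/mol in the median and differences change by 0.3 kcal/mol; eight in ten differences change by no more than 0.8 kcal/mol; a lower member can be named at M06-2X/def2-TZVP in 122 pairs: at ωB97M-V/def2-TZVP the same member is lower in 110, the other in none, and the call is too close in 12; this pair was itself counted for the class.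

Given a further pair from this class, estimate the difference at ωB97M-V/def2-TZVP by the one at M06-2X/def2-TZVP; eight times out of ten the two lie within 0.8 kcal/mol; the ranking is kept in 110 of 122 ranked pairs; in this class one reaction energy alone shifts no more than a difference changes: 0.3 kcal/mol against 0.3 kcal/mol in the median; whether either level is right in itself, these counts do not say.

This pair: a change of 0.5 kcal/mol in the difference, within the 0.8 kcal/mol that covers eight pairs in ten; and the isopropoxy member keeps the lower reaction energy from M06-2X/def2-TZVP to ωB97M-V/def2-TZVP.

How often such an estimate holds was counted on some computed cases of the class; for further cases it may hold less often.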